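How far along its path does the saddle point of this step lie, and where does that place the step among its like? At the reactant end of the path, before any bond has started to change, two separate molecules are present. The step as drawn is `N#CC[N:2]=[N+:7]=[N-:9].Br[C:8]#[CH:4]>>N#CC[n:2]1[n:7][n:9][cH:4][c:8]1Br`. As drawn, from left to right, this step is a 1,3-dipolar cycloaddition of an azide to an alkyne.

One molecule, `N#CC[N:2]=[N+:7]=[N-:9]`, is the azide. Its chain of three nitrogens runs N2, N7, N9. N2 is the substituted end and is drawn with a double bond to N7. N7 carries the formal positive charge and is also drawn with a double bond to N9, the terminal atom, which carries the formal negative charge. The group on N2 is a cyanomethyl group: a methylene carbon bonded to N2 and carrying a cyano group. N7 and N9 bear no substituent. The cyano group stands one carbon away from N2, and its atoms take part in none of the bonds that change.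

The other molecule, `Br[C:8]#[CH:4]`, is bromoacetylene, an alkyne with the triple bond C8-C4. C8 bears a bromine atom and C4 bears a hydrogen atom.

Two new bonds form, each from an end of the azide to a carbon of the alkyne: N2-C8 forms at the substituted end, and N9-C4 forms at the terminal end. The atom with the cyanomethyl group thus becomes bonded to the atom with the bromine. No bond breaks. N2-N7 and N7-N9 are drawn double in the azide, C8-C4 is drawn triple in the alkyne, and all three are ring bonds in the product, `N#CC[n:2]1[n:7][n:9][cH:4][c:8]1Br`. This product is a triazole, a five-membered ring whose atoms run N2, N7, N9, C4, C8 and back to N2. C4 keeps its hydrogen, C8 keeps its bromine, and the cyanomethyl group stays on N2. At the saddle point the reacting atoms N2, N7, N9, C4 and C8 form a ring of five atoms.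

How far a bond has come means the share that it has made of its change in Wiberg bond order between the path's two ends; energies are electronic, at B3LYP-D3(BJ)/def2-SVP, in the gas phase, counted from the complex of the two partners. This step's barrier is 17.5 kcal/mol and its reaction energy -72.2 kcal/mol. The saddle point has N2-C8 at 2.20 Å (bond order 0.26) and N9-C4 at 2.22 Å (bond order 0.28). At the saddle point the two forming bonds have come 21% of their way on the mean; its class, 145 steps computed alike, has a median of 22%, with eight of ten from 21% to 24%: this step lies at the lower edge of that span, within a point of its end. Cut in two at their median reaction energy, -66.6 kcal/mol, these steps stand so: the more downhill half has its saddle points at a median of 21%, the other half at 22%: within a point of each other: in this class the two halves do not part; this step is of the more downhill half. Its class beside two others computed alike, in the order of their median reaction energies; each gives that median and the median of how far the bonds have come at the saddle points: this step's class, 145 steps: -66.6 kcal/mol, 22%; a transfer of two hydrogens from formic acid to a carbonyl group, drawn as one step, 66 steps: -17.7 kcal/mol, 42%; a Diels-Alder reaction of an azine with an alkene, 210 steps: -7.0 kcal/mol, 42%. A next step of this step's class has 2 points to allow for around the class's median: eight of ten or more of its steps keep within that. At the more reliable ωB97M-V/def2-TZVP the median reaction energy for the Diels-Alder reaction of an azine with an alkene would be about -13 kcal/mol in place of -7.0 kcal/mol.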